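Look at the groups on and next to the reacting atoms in this reaction, as drawn: `COC[CH2:8][CH2:5][N+:2](C)(C)[CH2-:6]>>C[N:2](C)[CH3:6].COC[CH:8]=[CH2:5]`. As drawn, from left to right, this step is an alpha',beta elimination of a free ammonium ylide over five centres, the ylide carbon taking the beta hydrogen, giving an alkene and a tertiary amine. What do you see at nitrogen? N2 carries a formal positive charge and two methyl groups, and it is bonded to C5 and to C6, the methylene carbon with the formal negative charge. Where is the hydrogen that moves? H8 sits on C8, which also bears a methoxymethyl group and is bonded to C5. Which bonds change? H8 passes from C8 to C6: H8-C8 breaks and H8-C6 forms. C5-N2 breaks, and C8-C5 rises to a double bond. What are the products? N2 ends up in trimethylamine, with C6 as one of its three methyl groups, while C5 and C8 are the alkene carbons of allyl methyl ether. As its zero a barrier has the reactant at its lowest located minimum; barriers are told in electronic energy, at B3LYP-D3(BJ)/def2-SVP; the structures are the gas-phase ones throughout, and a solvent model is laid on them in single-point calculations. The barrier of this step is 5.5 kcal/mol in the gas phase, 8.7 kcal/mol in a conductor-like polarizable continuum model of toluene, a shift of +3.2 kcal/mol with the change of medium. Looking at all 35 counted steps of this class, the shifts centre on a median of +3.4 kcal/mol, with eight of ten inside +2.4 kcal/mol to +4.3 kcal/mol; this step is one of the counted; it lies within that span. If a further step of this class is in question, to get the barrier in the conductor-like model of toluene, add 3.4 kcal/mol to the one in the gas phase; the margin on that is 1.0 kcal/mol, the farthest that the span runs from its median; the margin speaks of the shift alone and leaves open whether the continuum model is right. On the present step 5.5 kcal/mol plus 3.4 kcal/mol comes out at 8.9 kcal/mol; the calculation in the conductor-like model of toluene gives 8.7 kcal/mol, a distance of 0.2 kcal/mol, inside the margin; had nothing been added, 3.2 kcal/mol would lie between the two.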